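Let us start with what stands on the board. The reactant is `O=[C:9]1[CH2:6][CH2:2][O:7]1`, a four-membered ring made of C9, C6, C2 and O7. C9 carries an exocyclic carbonyl oxygen and sits between the methylene C6 and the ring oxygen O7. C2 is the other methylene, bonded to C6 on one side and to O7 on the other. A ring of four atoms can be split across two opposite bonds in two ways, and that is our fork.

On the loss of carbon dioxide path, `O=[C:9]1[CH2:6][CH2:2][O:7]1>>O=[C:9]=[O:7].[CH2:6]=[CH2:2]`, C6-C9 breaks and C2-O7 breaks. What leaves is `O=C=O` and `C=C`. On the loss of a ketene path, `O=[C:9]1[CH2:6][CH2:2][O:7]1>>O=[C:9]=[CH2:6].[CH2:2]=[O:7]`, C6-C2 breaks and O7-C9 breaks, and the fragments are `C=C=O` and `C=O`.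

Before we look at any number, we retell a forecast made from the structures alone. The forecaster reasoned that carbon dioxide is an exceptionally stable fragment and ethylene an unremarkable one, so that this fragmentation should be strongly downhill and its saddle comparatively low. The forecaster thought that the ketene and formaldehyde are both reactive, high-energy fragments, so that their formation should be thermoneutral at best and likely uphill. Its barrier would then have to exceed that endothermicity plus an intrinsic cost for the four-center geometry. The forecaster argued that the carbonyl oxygen on C9 would build stabilization at C9 as C6 departs, and it reasoned that the ketene path would put mismatched demands on the same group. The forecaster expected that decarboxylation would be clearly favored.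

For the energies we need a convention: barriers are counted from the reactant at its lowest located minimum; unless something else is named they are given in electronic energy, in the gas phase, at ωB97M-V/def2-TZVP//B3LYP-D3(BJ)/def2-SVP. On the order of the two barriers, the blind forecast that the loss of carbon dioxide path would have the lower barrier holds: the barrier in electronic energy above the reactant at its lowest located minimum at ωB97M-V/def2-TZVP//B3LYP-D3(BJ)/def2-SVP in the gas phase on the loss of carbon dioxide path, 44.6 kcal/mol, is lower than that on the loss of a ketene path, 59.9 kcal/mol. The blind forecast of 12.0 kcal/mol for the gap by which the loss of carbon dioxide path would lie below the other, both barriers taken in electronic energy above the reactant at its lowest located minimum at ωB97M-V/def2-TZVP//B3LYP-D3(BJ)/def2-SVP in the gas phase, came out 3.3 kcal/mol too small.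

Now we follow each path to its saddle point. A word on terms: by bond order is meant the Wiberg bond order in the IAO basis, at B3LYP-D3(BJ)/def2-SVP. The optimised structure on the carbon dioxide side has C6-C9 at 1.84 Å and C2-O7 at 2.07 Å at the transition state of the loss of carbon dioxide path. In the calculation C6-C9 stands at 47% of its change in bond order, and C2-O7 stands at 71% of its change in bond order. Between these two bonds, at the transition state of the loss of carbon dioxide path, C2-O7 is further along than C6-C9. As for where the saddle lies, the transition state of the loss of carbon dioxide path is central.

We turn to the ketene side, where the saddle point shows C6-C2 at 2.20 Å and O7-C9 at 1.85 Å at the transition state of the loss of a ketene path. There C6-C2 stands at 62% of its change in bond order, and O7-C9 stands at 64% of its change in bond order. O7-C9 and C6-C2 are about equally far along at the transition state of the loss of a ketene path. On its place along the path, the transition state of the loss of a ketene path is late.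

What about the two product sides? Computed for the separate fragments, the reaction energy in electronic energy between the separate, relaxed molecules of the two sides at ωB97M-V/def2-TZVP//B3LYP-D3(BJ)/def2-SVP in the gas phase on the loss of a ketene path, 35.4 kcal/mol, is higher than that on the loss of carbon dioxide path, -9.0 kcal/mol.

That brings us to the fork itself: the barrier in electronic energy above the reactant at its lowest located minimum at ωB97M-V/def2-TZVP//B3LYP-D3(BJ)/def2-SVP in the gas phase of the loss of a ketene path lies 15.3 kcal/mol above that of the loss of carbon dioxide path. With both barriers from the common zero, the loss of carbon dioxide path is favoured over the loss of a ketene path, of the paths computed.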